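Let us put the reaction on the board: `CO[C:3]([CH:8]=[CH2:5])=[CH2:2].N#Cc1cccc([CH:6]=[O:7])c1>>CO[C:3]1=[CH:8][CH2:5][C@@H:6](c2cccc(C#N)c2)[O:7][CH2:2]1`. The diene here is `[CH2:5]=[CH:8][C:3](=[CH2:2])OC`, and the methoxy group sits on C3, an inner carbon of the diene. C3 takes on no new bond to the partner, and it stands directly next to C2, one of the two carbons that do. The partner is the aldehyde `N#Cc1cccc([CH:6]=[O:7])c1`, with C6 and O7 as its reacting pair and a cyano group out on the ring. We see that C5-C6 forms and C2-O7 forms. C8-C3 rises to a double bond, and C2-C3, C5-C8 and C6-O7 drop to single bonds. The product we draw is `CO[C:3]1=[CH:8][CH2:5][C@@H:6](c2cccc(C#N)c2)[O:7][CH2:2]1`, a six-membered ring with one oxygen in it. Now we swap the one group: a methyl group on C3 gives us `C=CC(=C)C`, and the aldehyde stays as it is.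

The forecaster reasoned that both groups would donate, with the methoxy group the much stronger donor through its lone pair. It expected positive character to spread over C8, C3 and C2 at the transition state. It thought a methoxy group on C3 would stabilize that charge better than a methyl group, which is probably mistaken, as a donor on the middle carbon of an allyl unit cannot take up the charge by resonance. The forecaster reasoned that part of that supposed benefit would be lost with the density landing on C2, the carbon bound for O7. It expected the methoxy diene to have the lower barrier, and it expected that loss to trim the margin.

The setting, unless another is named: electronic energy, ωB97M-V/def2-TZVP//B3LYP-D3(BJ)/def2-SVP, the gas phase, with a barrier measured from the separated molecules. The blind forecast that the methoxy member would have the lower barrier does not hold: the barrier in electronic energy above the separated molecules at ωB97M-V/def2-TZVP//B3LYP-D3(BJ)/def2-SVP in the gas phase for the methoxy member, 28.8 kcal/mol, is higher than that for the methyl member, 25.2 kcal/mol. As to the size of the gap, the blind forecast of 2.5 kcal/mol for the gap by which the methoxy member would lie below the other, both barriers taken in electronic energy above the separated molecules at ωB97M-V/def2-TZVP//B3LYP-D3(BJ)/def2-SVP in the gas phase, came out 6.1 kcal/mol too large. Going from the methyl member to the methoxy member, the barrier in electronic energy above the separated molecules at ωB97M-V/def2-TZVP//B3LYP-D3(BJ)/def2-SVP in the gas phase of the methoxy member lies 3.6 kcal/mol above that of the methyl member.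

Now we look at the two transition states. In each member the reacting atoms form a ring of six atoms, endo. C2 is the atom next to the change, and the next bond to ask about is C2-O7. To say how far the bonds have come, we need one convention: the bond orders are of Wiberg's kind, in the IAO basis, at B3LYP-D3(BJ)/def2-SVP. The two members are about the same in the C2-O7 distance, the share of its change in bond order that C5-C6 has made and the share of its change in bond order that C2-O7 has made, all at the transition state. That leaves one distance on our list, C5-C6, at the other end of the diene. C5-C6 at the transition state of the methyl member, 2.09 Å, is longer than that bond at the transition state of the methoxy member, 2.03 Å. Where on the path do these saddle points sit? The transition state is central in both members. And where does the step end? The reaction energy in electronic energy between the separate, relaxed molecules of the two sides at ωB97M-V/def2-TZVP//B3LYP-D3(BJ)/def2-SVP in the gas phase for the methyl member, -26.3 kcal/mol, and that for the methoxy member, -25.3 kcal/mol, are about the same. We close with the level used for the geometries, where the barrier in electronic energy above the separated molecules at B3LYP-D3(BJ)/def2-SVP in the gas phase for the methyl member, 19.3 kcal/mol, is lower than that for the methoxy member, 22.9 kcal/mol.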